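Student's question: what changes when these two molecules react, and what barrier goes with that step?

Let us take it slowly and begin with the drawing, `N#Cc1cccc(-[c:4]2[n:7][n:9][cH:8][n:5][n:11]2)c1.CO[C:10]#[CH:1]>>CO[C:10]1=[CH:1][C@H:8]2[N:9]=[N:7][C@:4]1(c1cccc(C#N)c1)[N:11]=[N:5]2`. As drawn, from left to right, this step is a Diels-Alder reaction of an azine with an alkyne.

Start with the groups on the reacting atoms. In the six-membered ring of `N#Cc1cccc(-[c:4]2[n:7][n:9][cH:8][n:5][n:11]2)c1`, four nitrogens and two carbons alternate in a fixed way: C4 stands between N7 and N11, C8 stands between N9 and N5, and the nitrogens are paired as N7-N9 and N11-N5. C4 carries a phenyl ring, and that phenyl ring has a cyano group in the meta position. C8, across the ring from C4, carries a hydrogen. The partner, `[CH:1]#[C:10]OC`, is a small alkyne with two different ends: C10 carries a methoxy group through its oxygen, and C1 carries a hydrogen.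

Now the bonds, one at a time. C4-C10 forms, joining the aryl-bearing carbon to the methoxy-bearing carbon. C8-C1 forms, joining the two carbons that carry hydrogen. The triple bond C10-C1 drops to a double bond. N7-N9 and N11-N5 each rise to a double bond. C4-N7, C4-N11, N9-C8 and N5-C8 each drop to a single bond. In the product, C4 and C8 are bridgehead carbons, linked by three bridges of two atoms each.

Nothing was optimised in a solvent model: the gas-phase geometries are kept, and the energy in such a model is computed on them as they are; barriers are heights above the separated molecules; the level is B3LYP-D3(BJ)/def2-SVP throughout, and the kind of energy is electronic. This step's barrier is 8.7 kcal/mol in a conductor-like polarizable continuum model of acetonitrile and 10.1 kcal/mol in the SMD (solvation model based on density) continuum model of acetonitrile, and the shift is +1.4 kcal/mol. In the class as counted, 182 steps, the same change of model shifts the barrier by +1.8 kcal/mol in the median, and by +1.3 kcal/mol to +2.3 kcal/mol in eight of ten; this step, itself counted, lies within that span. Where a further step of this class comes in, the barrier in the SMD model of acetonitrile is estimated as the one in the conductor-like model of acetonitrile plus 1.8 kcal/mol, plus or minus 0.5 kcal/mol, the farthest that the span runs from its median; no error of a continuum model is in that margin, only the spread of the shift. Worked through for this step, 8.7 kcal/mol plus 1.8 kcal/mol equals 10.5 kcal/mol; computed in the SMD model of acetonitrile, the barrier is 10.1 kcal/mol, so that 0.4 kcal/mol lies between the two, inside the margin; with nothing added the gap would be 1.4 kcal/mol.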